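How high is the barrier of the step drawn here, and what reaction energy belongs to it? The step is `c1(N(C(=O)c2occc2C)C[CH:9]=[CH2:2])[c:8]c(C)c(N2C(=O)c3c(cccc3)C2=O)cc1F>>N1(C[C@H:9]([c:8]2c1c(F)cc(N1C(c3ccccc3C1=O)=O)c2C)[CH2:2])C(c1occc1C)=O`. The step is a closure of a five-membered ring by an aryl radical onto an allyl group.

In the reactant, C8 is the ring carbon that carries the unpaired electron. It lies between the ring carbon bearing the amide nitrogen and the ring carbon bearing a methyl group. The same amide nitrogen carries the allyl group, whose inner alkene carbon is C9 and whose terminal methylene carbon is C2. That nitrogen also bears a carbonyl group joined to a methyl-bearing furan ring, while a fluorine and a phthalimide nitrogen sit on the aromatic ring. One bond forms, C9-C8, and C2-C9 drops to a single bond. In the product the unpaired electron sits on C2, which is bonded to C9 of the new ring.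

How long is C9-C8 at the saddle point, and how far has C2-C9 moved from its alkene length? For the alkene bond, the calculation finds C2-C9 at 1.32 Å at the path's start. Next to that length come C9-C8 at 2.30 Å at the saddle point and C2-C9 at 1.35 Å in the transition structure. The closed ring then shows C9-C8 measuring 1.53 Å in the path's last minimum with C2-C9 at 1.48 Å in the path's last minimum.

What does the climb cost? Behind geometries and energies stands OrbMol v2, a neural network potential. For the energies, counting starts at the minimum on the reactant side, with gas-phase electronic energy. The ring closure has a 2.4 kcal/mol barrier. The step finishes with a -32.7 kcal/mol reaction energy from start to end of the path. The path started from a single starting conformer. The potential mimics ωB97M-V/def2-TZVPD.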